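The forecaster could see two drawn molecules, the list of bonds that change, and the ring product. It saw no energy, no length and no bond order. Partner A is `[CH2:5]=[CH:7][C:1](=[CH2:4])CC`, which bears C1, C4, C5 and C7, and partner B is `C/[CH:2]=[CH:6]/[N+](=O)[O-]`, which bears C2 and C6.

What do the structures alone say? In partner A the ethyl group sits on C1, and C1 carries the methylene end C4 and the vinyl arm of C7 and C5. In partner B the nitro group sits on C6 and a methyl group on C2. The new bonds are C5-C6 and C4-C2, and with them a ring closes in the product `CC[C:1]1=[CH:7][CH2:5][C@H:6]([N+](=O)[O-])[C@@H:2](C)[CH2:4]1`. C7-C1 rises to a double bond. C5-C7, C1-C4 and C6-C2 each become a single bond in the drawing. At the transition state the reacting atoms form a ring of six atoms, in the endo shape.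

Which of the new bonds would be the shorter one at the saddle point? The forecaster reasoned that the nitro group pulls electron density out of the alkene and makes C2 the electrophilic carbon. It reasoned that the ethyl group enriches C4. The partners should therefore meet at C4 and C2, and C5-C6 was expected to stay clearly longer. The methyl group on C2 should stretch the shorter contact somewhat, and the forecaster thought that this would not change the ordering of the two lengths.

How high would the climb be? The forecaster expected a nitroalkene to react readily in electronic terms. It reasoned that bringing two separate gas-phase molecules together would add an entropic cost to the free energy.

Where on the path would the saddle point lie? The forecaster pictured both new bonds as still distant from their final lengths, and it concluded that the transition state would be early.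

Now the geometry that the calculation delivers, beginning with the contact at the nitro-bearing carbon. The optimised saddle point has a C5-C6 distance of 2.43 Å at the transition state, against a C5-C6 distance of 1.54 Å at the product end of the path. The blind forecast of 2.68 Å for C5-C6 at the transition state is 0.25 Å longer than the calculated value.

The other contact is C4-C2. Here the structure shows a C4-C2 distance of 2.12 Å, and the finished bond is a C4-C2 distance of 1.55 Å at the product end of the path. On this length, the blind forecast of 2.20 Å for C4-C2 at the transition state is 0.08 Å longer than the calculated value and counts as a hit.

How much bonding do these distances carry? A word on definitions: charges are IAO charges and bond orders are Wiberg bond orders in the IAO basis, at B3LYP-D3(BJ)/def2-SVP. Between the two partners, the bond order of C4-C2 at the transition state, 0.43, is larger than that of C5-C6, 0.25. Inside partner A the calculation finds C7-C1 with a bond order of 1.31 at the transition state, C5-C7 with a bond order of 1.60 and C1-C4 with a bond order of 1.44. Partner B keeps C6-C2 with a bond order of 1.42. Counted as progress, the two forming bonds have made 34% of their change in bond order on average. As to the place of the saddle point, the blind forecast that the transition state would be early holds: the transition state is early.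

What does reaching this geometry cost? The convention comes before the energies: unless something else is named, an energy here is a free energy (harmonic, 1 M) at ωB97M-V/def2-TZVP on geometries from B3LYP-D3(BJ)/def2-SVP in the gas phase, and a barrier is counted from the separated molecules. Bending the molecules into their saddle-point shapes is one side of the ledger, where the electronic distortion energy of partner A at B3LYP-D3(BJ)/def2-SVP in the gas phase, 18.5 kcal/mol, is larger than that of partner B, 12.5 kcal/mol. The other side is an electronic interaction energy of -21.6 kcal/mol between the two distorted partners at the transition state at B3LYP-D3(BJ)/def2-SVP in the gas phase. The result in that kind of energy is a barrier of 9.5 kcal/mol in electronic energy above the separated molecules at B3LYP-D3(BJ)/def2-SVP in the gas phase.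

Beyond the saddle point lies the cyclohexene, with a reaction energy in free energy (harmonic, 1 M) between the separate, relaxed molecules of the two sides at ωB97M-V/def2-TZVP//B3LYP-D3(BJ)/def2-SVP in the gas phase that comes to -32.8 kcal/mol.

The remaining question is the free energy of activation. For it the computation yields a barrier of 29.6 kcal/mol in free energy (harmonic, 1 M) above the separated molecules at ωB97M-V/def2-TZVP//B3LYP-D3(BJ)/def2-SVP in the gas phase. The blind forecast of 29.0 kcal/mol for the barrier in free energy (harmonic, 1 M) above the separated molecules at ωB97M-V/def2-TZVP//B3LYP-D3(BJ)/def2-SVP in the gas phase lies 0.6 kcal/mol under the calculated value and counts as a hit.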